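`CC[CH2:2][S:7][S@:8](C(C)(C)C)=[O:9]>>CC[CH:2]=[S:7].CC(C)(C)[S:8][OH:9]`

`CC(C)(C)[S@:8](=[O:9])[S:7][CH2:2]c1cc(F)cc(F)c1>>CC(C)(C)[S:8][OH:9].Fc1cc(F)cc([CH:2]=[S:7])c1`

Each of the two reactions drawn here, read from left to right, is a syn elimination of a thiosulfinate over five centres, giving a thiocarbonyl compound and a sulfenic acid.

The reacting framework is the same in the ethyl member and the 3,5-difluorophenyl member. Each reactant has a methylene carbon, C2, joined to the sulfur S7, and S7 is joined to a second sulfur, S8. S8 also carries the doubly bonded oxygen O9 and a tert-butyl group. In both reactions H2, one of the two hydrogens on C2, passes to O9: the H2-O9 bond forms, while the H2-C2 bond and the S7-S8 bond break, in the same step. C2-S7 rises to a double bond and S8-O9 drops to a single bond. The reacting atoms H2, C2, S7, S8 and O9 form a ring of five atoms at the transition state.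

The one group that is changed stands directly on C2, a reacting atom. In the ethyl member it is an ethyl group, joined through its methylene carbon. In the 3,5-difluorophenyl member it is a benzene ring joined through one ring carbon, with a fluorine atom at each of the two positions meta to that carbon. Each reaction gives two products. One is the sulfenic acid, the same in both reactions, in which S8 carries the tert-butyl group and O9, and O9 carries the former H2. The other is a thiocarbonyl compound in which C2 is doubly bonded to S7 and keeps its second hydrogen and the changed group.

One set of geometries, from the gas phase, serves both media; a gap is called only where it is larger than 1.0 kcal/mol; all barriers here are electronic energies from one level, B3LYP-D3(BJ)/def2-SVP; a barrier means, for both members, the height above the reactant at its lowest located minimum. The ethyl member comes to a barrier of 17.6 kcal/mol in the gas phase, the 3,5-difluorophenyl member to one of 14.5 kcal/mol; the 3,5-difluorophenyl member's is the lower by 3.1 kcal/mol. In a conductor-like polarizable continuum model of toluene one finds a barrier of 18.2 kcal/mol for the ethyl member and of 14.9 kcal/mol for the 3,5-difluorophenyl member; the gap is 3.3 kcal/mol, and the lower barrier is the 3,5-difluorophenyl member's. The ethyl member's barrier moves by +0.6 kcal/mol from the gas phase to the conductor-like model of toluene, the 3,5-difluorophenyl member's by +0.4 kcal/mol; taken as the 3,5-difluorophenyl member's barrier less the ethyl member's, the gap is -3.1 kcal/mol in the gas phase and -3.3 kcal/mol in the conductor-like model of toluene, a move of 0.2 kcal/mol. For the 79 pairs counted in this class, which 61 reactions make up, the same change of medium moves a barrier by 0.5 kcal/mol in the median and a pair's gap by 0.2 kcal/mol, sizes without sign; eight of ten gaps move by 0.4 kcal/mol or less; the order that is called in the gas phase, in 40 pairs, stands in the conductor-like model of toluene in 36, is turned round in none and is too close to call in 4; the count takes in this pair too. When a further pair of the class is taken up, carry the gap over from the gas phase to the conductor-like model of toluene unchanged and allow 0.4 kcal/mol, which covers eight cases of ten; a barrier by itself moves by 0.5 kcal/mol in the median, at least twice as far as a gap (0.2 kcal/mol); the 0.4 kcal/mol comes from the spread of the gaps' moves and says nothing of the error of the continuum model. This pair's gap moves by 0.2 kcal/mol, within the allowance of 0.4 kcal/mol; the order of the two holds, with the 3,5-difluorophenyl member the lower in the gas phase as in the conductor-like model of toluene.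

How often such an estimate holds was counted on some computed cases of the class; for further cases it may hold less often.

The def2-SVP basis is too small for the bonds of oxidised sulfur. B3LYP-D3(BJ)/def2-SVP puts the gas-phase barriers too low: on the same geometries ωB97M-V/def2-TZVP gives 27.7 kcal/mol for the ethyl member and 23.9 kcal/mol for the 3,5-difluorophenyl member.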